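What can the drawn structures establish by themselves, and where do they stop? The step is `C=[C:5](C/[C:4](C)=[CH:1]\C)[CH:7]=O>>C=[C:5]1C[C:4]1(C)[CH:1](C)[CH:7]=O`. C5 carries three things: a methylene end through its double bond, the formyl group through C7, and a methylene link to C4. C4 carries a methyl group and is double-bonded to C1, which carries a methyl group and a hydrogen. What has to change between the two sides? Set against each other, they say that C5-C4 forms, C7-C1 forms, C5-C7 breaks, and C4-C1 drops to a single bond. The formyl group has moved from C5 to C1. On the product side, C5, C4 and the methylene link make up a ring of three carbons, and the methylene end stays on C5.

Structures alone give no energy, and a sceptic wants to know two things. How high is the saddle point of this step, and how much does the answer depend on the level chosen? In the calculation, the reacting atoms C5, C4, C1 and C7 form a ring of four atoms at the saddle point. That saddle point and the minima on both sides were optimised at B3LYP-D3(BJ)/def2-SVP, and each other level here is a single point on those geometries.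

The level is B3LYP-D3(BJ)/def2-SVP in the gas phase and the energies are given in electronic energy, unless something else is named; a barrier is counted from the minimum at the reactant end of the path. On its own optimised structures, the step has a barrier in electronic energy above the minimum at the reactant end of the path at B3LYP-D3(BJ)/def2-SVP in the gas phase that comes to 75.4 kcal/mol. Between the two ends of the path the calculation places a 21.4 kcal/mol reaction energy in electronic energy between the minima at the two ends of the path at B3LYP-D3(BJ)/def2-SVP in the gas phase.

Can that barrier be trusted to stay put when the level is changed? The next single point on those geometries brings a barrier in electronic energy above the minimum at the reactant end of the path at B3LYP/def2-SVP//B3LYP-D3(BJ)/def2-SVP in the gas phase that comes to 75.6 kcal/mol. For the two ends of the path it brings a 21.8 kcal/mol reaction energy in electronic energy between the minima at the two ends of the path at B3LYP/def2-SVP//B3LYP-D3(BJ)/def2-SVP in the gas phase. What is the shift against the geometry's own level? In electronic energy in the gas phase, the change from B3LYP-D3(BJ)/def2-SVP to B3LYP/def2-SVP//B3LYP-D3(BJ)/def2-SVP moves the barrier, counted from the minimum at the reactant end of the path, by 0.2 kcal/mol, which counts as about the same.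

One level remains, with another functional and another basis set. What does it report for the same saddle point? Its single point comes to a barrier in electronic energy above the minimum at the reactant end of the path at M06-2X/def2-TZVP//B3LYP-D3(BJ)/def2-SVP in the gas phase that comes to 75.3 kcal/mol. The two ends of the path stand apart by a 17.7 kcal/mol reaction energy in electronic energy between the minima at the two ends of the path at M06-2X/def2-TZVP//B3LYP-D3(BJ)/def2-SVP in the gas phase. And the shift in the barrier? In electronic energy in the gas phase, the change from B3LYP-D3(BJ)/def2-SVP to M06-2X/def2-TZVP//B3LYP-D3(BJ)/def2-SVP moves the barrier, counted from the minimum at the reactant end of the path, by 0.0 kcal/mol, which counts as about the same.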